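`Br[C:1]([CH:8]=[CH2:7])=[CH2:4].C[C:9]#[C:3]C#N>>C[C:9]1=[C:3](C#N)[CH2:4][C:1](Br)=[CH:8][CH2:7]1`

`F[C:1]([CH:8]=[CH2:7])=[CH2:4].C[C:9]#[C:3]C#N>>C[C:9]1=[C:3](C#N)[CH2:4][C:1](F)=[CH:8][CH2:7]1`

The two reactions drawn here belong to one class: read from left to right, each is a Diels-Alder reaction with an alkyne as the dienophile.

Both reactions use the same alkyne, a short chain with a methyl group on C9 and a cyano group on C3, and the same four-carbon diene chain, running C7, C8, C1, C4, with methylene ends at C7 and C4. In the bromo member and the fluoro member alike, two new carbon-carbon bonds form: C7-C9 and C4-C3. No bond breaks as drawn. The other bonds rearrange: C7-C8 drops to a single bond, C1-C4 drops to a single bond, C8-C1 rises to a double bond, and C9-C3 goes from a triple bond to a double bond. The one thing changed is the halogen on C1: bromine in the bromo member, fluorine in the fluoro member. C1 is an inner carbon of the diene. It takes on no new partner of its own, and it sits directly next to C4, one of the carbons that forms a new bond. Each product is a ring of six carbons, C9, C3, C4, C1, C8 and C7, with double bonds at C9-C3 and C8-C1. The methyl group stays on C9, the cyano group on C3 and the halogen on C1.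

For either member a barrier is the height above the separated molecules; electronic energy and the gas phase apply to every barrier here; which barrier is the lower is said only for gaps over 1.0 kcal/mol; each structure is the one optimised at B3LYP-D3(BJ)/def2-SVP, whatever the level of its energy.

At B3LYP/def2-SVP the calculation gives 26.5 kcal/mol for the bromo member and 27.6 kcal/mol for the fluoro member; the bromo member's is the lower by 1.1 kcal/mol.

For the bromo member the barrier at B3LYP-D3(BJ)/def2-SVP is 18.2 kcal/mol, for the fluoro member it is 19.4 kcal/mol: the two lie 1.2 kcal/mol apart, and the bromo member has the lower barrier.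

The bromo member's barrier moves by -8.3 kcal/mol from B3LYP/def2-SVP to B3LYP-D3(BJ)/def2-SVP, the fluoro member's by -8.2 kcal/mol; taken as the fluoro member's barrier less the bromo member's, the gap is +1.1 kcal/mol at B3LYP/def2-SVP and +1.2 kcal/mol at B3LYP-D3(BJ)/def2-SVP, a move of 0.1 kcal/mol.

For the 215 pairs counted in this class, which 239 reactions make up, the same change of level moves a barrier by 8.9 kcal/mol in the median and a pair's gap by 0.4 kcal/mol, sizes without sign; eight of ten gaps move by 1.2 kcal/mol or less; where the gap is called at B3LYP/def2-SVP, in 133 pairs, the order holds at B3LYP-D3(BJ)/def2-SVP in 114, turns in none and is too close to call in 19; the class's count takes in this pair too.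

For a further pair of this class, the estimate of the gap at B3LYP-D3(BJ)/def2-SVP is the gap at B3LYP/def2-SVP, to within 1.2 kcal/mol in eight cases of ten; the barriers themselves move at least twice as far: 8.9 kcal/mol in the median against 0.4 kcal/mol; none of these numbers says how accurate either level is.

For this pair the gap's move is 0.1 kcal/mol: within the 1.2 kcal/mol that covers eight cases of ten; the pair's order holds: the bromo member has the lower barrier at B3LYP/def2-SVP and at B3LYP-D3(BJ)/def2-SVP.

How often such an estimate holds was counted on some computed cases of the class; for further cases it may hold less often.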